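The question is how high the barrier of the step `Fc1ccccc1-[n:6]1[n:4][cH:9][n:1][n:2]1>>Fc1ccccc1[N-:6][N+:4]#[CH:9].[N:1]#[N:2]` lies, and how far that number differs from level to level on one set of optimised structures.

C9-N1 and N6-N2 are the two bonds that have to break, and no bond has to be made. Once both are gone, N1 and N2 leave the five-membered ring as a separate molecule of dinitrogen, drawn with a triple bond between them. N4 stays joined to N6 and to C9, and C9 keeps its hydrogen. The fluorophenyl group stays on N6, which carries a formal negative charge in the product. N4 carries the formal positive charge there, and C9-N4 is drawn as a triple bond.

As drawn, from left to right, this step is a loss of dinitrogen from a 2-substituted tetrazole to a nitrile imine.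

The saddle point and the minima on both sides were optimised at B3LYP-D3(BJ)/def2-SVP in gas phase, and each other level is a single point on those structures. Four questions are open. What barrier does the geometry's own level give? What do the other levels give? What reaction energy belongs to each level? How large is each shift against the geometry's own level?

Unless the sentence names something else, read every energy as electronic energy at B3LYP-D3(BJ)/def2-SVP in the gas phase and every barrier as measured from the reactant at its lowest located minimum. The geometry's own level yields a barrier of 37.5 kcal/mol at B3LYP-D3(BJ)/def2-SVP in the gas phase, in electronic energy, above the reactant at its lowest located minimum. Now the single points, one functional after another. The first of them yields a barrier of 37.5 kcal/mol at B3LYP/6-31G(d)//B3LYP-D3(BJ)/def2-SVP in the gas phase, in electronic energy, above the reactant at its lowest located minimum. The second yields a barrier of 37.2 kcal/mol at B3LYP/def2-SVP//B3LYP-D3(BJ)/def2-SVP in the gas phase, in electronic energy, above the reactant at its lowest located minimum. Next comes a barrier of 46.1 kcal/mol at PBE0-D3(BJ)/def2-SVP//B3LYP-D3(BJ)/def2-SVP in the gas phase, in electronic energy, above the reactant at its lowest located minimum. The calculation continues with a barrier of 48.5 kcal/mol at ωB97X-D/def2-SVP//B3LYP-D3(BJ)/def2-SVP in the gas phase, in electronic energy, above the reactant at its lowest located minimum. The closing single point, with a functional and a basis set of its own, delivers a barrier of 44.0 kcal/mol at M06-2X/6-311+G(d,p)//B3LYP-D3(BJ)/def2-SVP in the gas phase, in electronic energy, above the reactant at its lowest located minimum.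

Now the reaction energies, in the direction drawn and in the same order of levels. The geometry's own level yields a reaction energy of 18.5 kcal/mol at B3LYP-D3(BJ)/def2-SVP in the gas phase, in electronic energy, between the separate, relaxed molecules of the two sides. The opening single point yields a reaction energy of 17.7 kcal/mol at B3LYP/6-31G(d)//B3LYP-D3(BJ)/def2-SVP in the gas phase, in electronic energy, between the separate, relaxed molecules of the two sides. The second brings a reaction energy of 15.3 kcal/mol at B3LYP/def2-SVP//B3LYP-D3(BJ)/def2-SVP in the gas phase, in electronic energy, between the separate, relaxed molecules of the two sides. Then stands a reaction energy of 28.4 kcal/mol at PBE0-D3(BJ)/def2-SVP//B3LYP-D3(BJ)/def2-SVP in the gas phase, in electronic energy, between the separate, relaxed molecules of the two sides. The next single point brings a reaction energy of 25.5 kcal/mol at ωB97X-D/def2-SVP//B3LYP-D3(BJ)/def2-SVP in the gas phase, in electronic energy, between the separate, relaxed molecules of the two sides. The closing one brings a reaction energy of 17.3 kcal/mol at M06-2X/6-311+G(d,p)//B3LYP-D3(BJ)/def2-SVP in the gas phase, in electronic energy, between the separate, relaxed molecules of the two sides.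

That leaves the shifts of the barrier, again level by level. For the opening single point, from B3LYP-D3(BJ)/def2-SVP to B3LYP/6-31G(d)//B3LYP-D3(BJ)/def2-SVP the barrier, counted from the reactant at its lowest located minimum, moves by 0.0 kcal/mol: the two values count as about the same; both barriers are in electronic energy in the gas phase. As for the dispersion term, at B3LYP-D3(BJ)/def2-SVP, in electronic energy, the D3(BJ) dispersion term moves the barrier, counted from the reactant at its lowest located minimum, by 0.3 kcal/mol: the two values count as about the same. Among the remaining single points, with B3LYP-D3(BJ)/def2-SVP as the reference, PBE0-D3(BJ)/def2-SVP//B3LYP-D3(BJ)/def2-SVP gives a barrier, counted from the reactant at its lowest located minimum, that is 8.6 kcal/mol higher, in electronic energy in the gas phase. For the next one, with B3LYP-D3(BJ)/def2-SVP as the reference, ωB97X-D/def2-SVP//B3LYP-D3(BJ)/def2-SVP gives a barrier, counted from the reactant at its lowest located minimum, that is 11.0 kcal/mol higher, in electronic energy in the gas phase. And for the closing one, with B3LYP-D3(BJ)/def2-SVP as the reference, M06-2X/6-311+G(d,p)//B3LYP-D3(BJ)/def2-SVP gives a barrier, counted from the reactant at its lowest located minimum, that is 6.5 kcal/mol higher, in electronic energy in the gas phase.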